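Start with the drawing: `C[N+:6](=[CH2:8])[CH-:1]/[C:4](C)=[C:10](/c1ccoc1)[CH3:7]>>C[N:6]([CH3:8])/[CH:1]=[C:4](/C)[C:10](c1ccoc1)=[CH2:7]`.

On the left, N6 carries a methyl group and the formal plus charge. It is double-bonded to C8, a methylene carbon, and singly bonded to C1. C1 carries one hydrogen and the formal minus charge, and it is bonded to C4. C4 bears a methyl group and a double bond to C10. C10 holds the furan ring and the methyl carbon C7, and H7 is one of the three hydrogens on C7. On the right, the former H7 is on C8, N6 carries two methyl groups, C7 is a methylene carbon, and the formal charges are gone.

As drawn, from left to right, this step is a [1,6] shift of hydrogen from a methyl group, cis to the dipole on the far carbon of the vinyl group, to the methylene end of a vinyl azomethine ylide, giving an N-methyl-1-aminodiene.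

Reading the bonds off the two sides: H7-C7 breaks and H7-C8 forms. C7-C10 rises to a double bond, C4-C1 rises to a double bond, C10-C4 drops to a single bond and N6-C8 drops to a single bond.

Open questions for later me: how high is the climb to the saddle point for moving H7? How far does that number move with the level of theory, on unchanged geometries? How far with a continuum solvent around the molecule? And where does the step end in energy?

A barrier is a number tied to a setting, so fix the setting before quoting anything. The setting, unless another is named: electronic energy, ωB97M-V/def2-TZVP//B3LYP-D3(BJ)/def2-SVP, the gas phase, with a barrier measured from the minimum at the reactant end of the path.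

The move of H7 from C7 to C8 has a 6.3 kcal/mol barrier above the minimum at the reactant end of the path, in electronic energy at ωB97M-V/def2-TZVP//B3LYP-D3(BJ)/def2-SVP in the gas phase.

How does that number compare across levels? With the saddle point and the minima on both sides kept as optimised at B3LYP-D3(BJ)/def2-SVP, the barrier in electronic energy above the minimum at the reactant end of the path in the gas phase comes to 3.5 kcal/mol at B3LYP-D3(BJ)/def2-SVP, 3.8 kcal/mol at B3LYP/6-31G(d), 3.6 kcal/mol at B3LYP-D3(BJ)/6-31G(d), 3.5 kcal/mol at ωB97X-D/def2-SVP and 6.3 kcal/mol at ωB97M-V/def2-TZVP.

Now each level against the one the geometries came from, one at a time. Set against B3LYP-D3(BJ)/def2-SVP, B3LYP/6-31G(d)//B3LYP-D3(BJ)/def2-SVP moves the barrier, counted from the minimum at the reactant end of the path, by 0.3 kcal/mol: the two values count as about the same; both barriers are in electronic energy in the gas phase. Then the second comparison: set against B3LYP-D3(BJ)/def2-SVP, B3LYP-D3(BJ)/6-31G(d)//B3LYP-D3(BJ)/def2-SVP moves the barrier, counted from the minimum at the reactant end of the path, by 0.1 kcal/mol: the two values count as about the same; both barriers are in electronic energy in the gas phase. And the third: set against B3LYP-D3(BJ)/def2-SVP, ωB97X-D/def2-SVP//B3LYP-D3(BJ)/def2-SVP moves the barrier, counted from the minimum at the reactant end of the path, by 0.0 kcal/mol: the two values count as about the same; both barriers are in electronic energy in the gas phase.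

Last come the continuum models, also one at a time. At B3LYP-D3(BJ)/def2-SVP, in electronic energy, a conductor-like polarizable continuum model of acetonitrile in place of the gas phase moves the barrier, counted from the minimum at the reactant end of the path, by 0.3 kcal/mol: the two values count as about the same. For the second model of that solvent, at B3LYP-D3(BJ)/def2-SVP, in electronic energy, the SMD (solvation model based on density) continuum model of acetonitrile in place of the gas phase moves the barrier, counted from the minimum at the reactant end of the path, by 0.2 kcal/mol: the two values count as about the same. Switching the solvent, at B3LYP-D3(BJ)/def2-SVP, in electronic energy, a conductor-like polarizable continuum model of toluene in place of the gas phase moves the barrier, counted from the minimum at the reactant end of the path, by 0.2 kcal/mol: the two values count as about the same. With its second model, at B3LYP-D3(BJ)/def2-SVP, in electronic energy, the SMD (solvation model based on density) continuum model of toluene in place of the gas phase moves the barrier, counted from the minimum at the reactant end of the path, by 0.1 kcal/mol: the two values count as about the same.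

That leaves the end of the path, the neutral diene on the right of the drawing. The step ends with a reaction energy that comes to -21.9 kcal/mol between the minima at the two ends of the path, in electronic energy at B3LYP-D3(BJ)/def2-SVP in the gas phase. It also ends with a reaction energy that comes to -26.3 kcal/mol between the minima at the two ends of the path, in electronic energy at ωB97M-V/def2-TZVP//B3LYP-D3(BJ)/def2-SVP in the gas phase.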